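`CC[C:2]#[N+:8][CH2-:4].CC(C)[C:1]#[CH:9]>>CC[C:2]1=[N:8][CH2:4][CH:9]=[C:1]1C(C)C`

`CC[C:2]#[N+:8][CH2-:4].CCO[C:1]#[CH:9]>>CCO[C:1]1=[CH:9][CH2:4][N:8]=[C:2]1CC`

The pair shown is made of two reactions of a single class: each time, from left to right as drawn, a 1,3-dipolar cycloaddition of a nitrile ylide to an alkyne.

Both the isopropyl member and the ethoxy member start from one nitrile ylide: an ethyl group on C2, then N8, then the methylene end C4, with a positive charge drawn on N8 and a negative charge on C4. Its partner on the left-hand side is a terminal alkyne, C1 triply bonded to C9, with a hydrogen on C9. The right-hand side of each reaction is a single molecule, a five-membered ring holding one nitrogen. The ring runs C2, N8, C4, C9, C1 and back to C2. Two bonds are new there: C2-C1 forms and C4-C9 forms. C1-C9, triple on the left, is double on the right. The carbon-nitrogen triple bond of the ylide is a double bond in the ring, and the drawn charges are gone.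

The one group that is changed sits on C1. In the isopropyl member, C1 carries an isopropyl group, bonded through its central carbon; in the ethoxy member, C1 carries an ethoxy group, bonded through oxygen. That group stands directly on an atom whose bonds change: on the alkyne carbon on the left, and on the ring carbon between C2 and C9 on the right.

Either member's reaction energy is a difference between the separate, relaxed molecules of the two sides: right-hand side less left-hand side; what is compared throughout is the electronic reaction energy at B3LYP-D3(BJ)/def2-SVP; structures are not part of the comparison: reactants and products are the gas-phase ones in both media; reaction energies are ranked with their signs, the more negative being the lower, and not ranked at 1.0 kcal/mol or less apart. In the gas phase, -92.9 kcal/mol is computed as the reaction energy of the isopropyl member, -102.7 kcal/mol as that of the ethoxy member: the ethoxy member is lower in reaction energy by 9.8 kcal/mol. Taken in a conductor-like polarizable continuum model of toluene, the reaction energy is -92.1 kcal/mol in the isopropyl member's case and -101.8 kcal/mol in the ethoxy member's: the ethoxy member is lower in reaction energy by 9.7 kcal/mol. The difference, the ethoxy member's reaction energy less the isopropyl member's, is itself a reaction energy: that of a formal exchange, the ethoxy member's reaction run forwards and the isopropyl member's run backwards. The isopropyl member's reaction energy shifts by +0.8 kcal/mol between the gas phase and the conductor-like model of toluene; the ethoxy member's shifts by +0.9 kcal/mol; the difference was -9.8 kcal/mol and becomes -9.7 kcal/mol: a change of 0.1 kcal/mol. From 305 reactions of this class 330 pairs were formed and counted: signs aside, the median is 0.6 kcal/mol for a reaction energy's shift and 0.2 kcal/mol for a difference's change, and 0.3 kcal/mol bounds the change in eight pairs out of ten; a lower member can be named in the gas phase in 193 pairs: in the conductor-like model of toluene the same member is lower in 183, the other in none, and the call is too close in 10; this pair was itself counted for the class. In the case of one more pair from this class, take the difference in the conductor-like model of toluene to be its value in the gas phase: within 0.3 kcal/mol of that value eight times out of ten; the lower member stays the lower in 183 of 193 pairs that can be ranked; single reaction energies are shifted at least twice as much, 0.6 kcal/mol against 0.2 kcal/mol in the median; what is measured is the change of medium, not the error of the continuum model. The rule, applied to this pair, misses by 0.1 kcal/mol, within the 0.3 kcal/mol allowed; the ranking is the same both times: the ethoxy member lies lower in the gas phase and in the conductor-like model of toluene.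

How often such an estimate holds was counted on some computed cases of the class; for further cases it may hold less often.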